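Which groups sit on the reacting atoms of `CC(=O)[N-:4][N+:9](C)=[CH2:7].COC[C:8]#[CH:1]>>COC[C:8]1=[CH:1][CH2:7][N:9](C)[N:4]1C(C)=O`? As drawn, from left to right, this step is a 1,3-dipolar cycloaddition of an azomethine imine to an alkyne.

In `[CH2:7]=[N+:9](C)[N-:4]C(C)=O` the three-atom chain runs C7, N9, N4. C7 is a methylene end, joined by a double bond to N9. N9 bears a methyl group and the formal positive charge. N4 bears an acetyl group, attached through its carbonyl carbon, and the formal negative charge.

What does the other partner bring? `[CH:1]#[C:8]COC` is a terminal alkyne: C1 carries one hydrogen, and C8 carries a methoxymethyl group, whose oxygen stands one carbon away from C8.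

Which bonds change? Two bonds form: C7-C1 forms at the methylene end, and N4-C8 forms at the nitrogen with the acetyl group. C7-N9 drops to a single bond, and C1-C8 drops to a double bond.

What ring results? The atoms C7, C1, C8, N4 and N9 make up the five-membered ring of `COC[C:8]1=[CH:1][CH2:7][N:9](C)[N:4]1C(C)=O`, and N4 and N9 carry no formal charge there.

Nothing was optimised in a solvent model: the gas-phase geometries are kept, and the energy in such a model is computed on them as they are; the barriers told here are electronic energies, all at B3LYP-D3(BJ)/def2-SVP; every barrier is taken from the separated molecules. For this step the calculation gives a barrier of 6.6 kcal/mol in the gas phase and of 8.7 kcal/mol in a conductor-like polarizable continuum model of acetonitrile, and the shift is +2.1 kcal/mol. Looking at all 187 counted steps of this class, the shifts centre on a median of +3.1 kcal/mol, with eight of ten inside +1.7 kcal/mol to +5.7 kcal/mol; this step is one of the counted; it lies within that span. When a further step of the class is taken up, add 3.1 kcal/mol to its barrier in the gas phase to estimate the one in the conductor-like model of acetonitrile; the margin on that is 2.6 kcal/mol, the span's greatest distance from the median; the margin is as wide as the shift scatters in the class and says nothing of a model's accuracy; with 2.6 kcal/mol of margin on 3.1 kcal/mol, eight cases of ten share the sign of the shift, while its size runs from +1.7 kcal/mol to +5.7 kcal/mol. With this step's own numbers the rule reads 6.6 kcal/mol plus 3.1 kcal/mol, or 9.7 kcal/mol; the barrier computed in the conductor-like model of acetonitrile is 8.7 kcal/mol, a distance of 1.0 kcal/mol, inside the margin; had nothing been added, 2.1 kcal/mol would lie between the two.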